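Which bonds change in `O=C[C@H:8]1[CH2:1][C:4](=O)[O:5]1>>O=C[CH:8]=[CH2:1].O=[C:4]=[O:5]`, and what barrier does the calculation give for that change?

Four bonds are at stake: C1-C4 and C8-O5 break, while C1-C8 and O5-C4 each rise to a double bond. The step drawn here, read from left to right, is a loss of carbon dioxide from a beta-lactone ([2+2] cycloreversion to an alkene).

Take the reactant, `O=C[C@H:8]1[CH2:1][C:4](=O)[O:5]1`. Its ring has four atoms, C8, C1, C4 and O5, in that order, with O5 bonded back to C8. C4 is the carbonyl carbon of the lactone: it is double-bonded to an oxygen outside the ring and single-bonded to the ring oxygen O5 and to C1. C1 is a methylene carbon with two hydrogens, bonded to C4 and C8. C8 is the stereocentre: besides C1 and O5 it carries one hydrogen and an aldehyde group, whose carbon and oxygen are unlabelled and stay as drawn on both sides of the arrow.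

C1-C4 and C8-O5 share no atom; they are opposite edges of the ring, and the remaining two edges are C1-C8 and O5-C4.

On the right of the arrow stand two molecules, and the ring is gone. In `[CH2:1]=[CH:8]C=O` a new carbon-carbon double bond joins C8, which now bears one hydrogen and the aldehyde group, to C1, which bears two hydrogens; C8 is no longer a stereocentre. In `O=[C:4]=[O:5]` C4 bears two double-bonded oxygens, O5 and the former carbonyl oxygen.

On geometries from B3LYP-D3(BJ)/def2-SVP throughout: electronic energies in the gas phase, with barriers from the reactant at its lowest located minimum. 38.9 kcal/mol at B3LYP-D3(BJ)/def2-SVP, 37.1 kcal/mol at B3LYP-D3(BJ)/def2-TZVP: this step's barrier moves by -1.8 kcal/mol between the two. The class's own record, 166 steps computed alike: a median move of -3.1 kcal/mol, eight of ten from -3.9 kcal/mol to -2.3 kcal/mol: this step lies over the upper end of that span. For a next step of this class computed alike: add the class's median to the barrier at B3LYP-D3(BJ)/def2-SVP and allow for 0.8 kcal/mol: so near the sum came to the barrier at B3LYP-D3(BJ)/def2-TZVP in eight of ten or more of these steps. On this step itself 38.9 kcal/mol with the median added gives 35.8 kcal/mol, 1.3 kcal/mol from the 37.1 kcal/mol at B3LYP-D3(BJ)/def2-TZVP: outside that allowance.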